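The forecaster's first thought on seeing `C[CH:9](C)[O:4][C@@:5]1(O)C[NH:6]1` next to `C[CH:9](C)[NH:6]C[C:5](O)=[O:4]` was that the isopropyl carbon should be handed from the oxygen to the ring nitrogen in a single event. The forecaster pictured the moving carbon sitting between the atom it leaves and the atom it joins, inside a ring of four reacting atoms. It reasoned that such a tight alkyl shift should be costly, since the angles at the migrating carbon would be poor for a backside substitution. Against that cost, the forecaster argued that opening the three-membered ring should help, and that the new carbon-oxygen double bond of the acid group should help as well. On balance the forecaster expected a high barrier, though one that would sit under what a plain four-centre alkyl shift would need. For the geometry, the forecaster reasoned that the nitrogen should reach toward the isopropyl carbon while its ring bond lengthens. It expected the new carbon-nitrogen bond to be roughly half made, at a distance usual for a substitution-like saddle point. It expected the ring bond to be stretched well beyond its ring value but not severed. With making and breaking thought to be in balance, the forecaster guessed a central transition state.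

Bookkeeping for myself, read straight off the drawings. N6-C5 breaks, which opens the three-membered ring. C9-O4 breaks, and C9-N6 forms. In the reactant O4 is a single-bonded ether oxygen on C5; in the product it is the carbonyl oxygen of the acid. The four reacting atoms C9, O4, C5 and N6 make up the ring at the transition state.

Now the geometry. The calculation gives N6-C5 at 1.50 Å and C9-O4 at 2.35 Å and C9-N6 at 2.34 Å at the transition state. Distances alone do not say how much bonding is present, and for that I need a convention: the charges are IAO charges and the bond orders are of Wiberg's kind, in the IAO basis, at B3LYP-D3(BJ)/def2-SVP on the data set's geometries. With it, the calculation gives a bond order of 0.81 for N6-C5 at the transition state and a bond order of 0.33 for C9-N6. For the bond to the departing oxygen, the bond order of C9-O4 at the transition state, 0.26, is smaller than that of N6-C5, 0.81. The carbonyl-to-be shows a bond order of 1.23 for C5-O4 at the transition state. As shares of each bond's change: C9-O4 has made 72% of its change in bond order, and N6-C5 has made 19% of its change in bond order. For the new bond, C9-N6 has made 32% of its change in bond order. Comparing the ring bond with the oxygen bond, at the transition state, N6-C5 is less advanced than C9-O4. Averaged over the set, the three forming and breaking bonds have made 41% of their change in bond order on average at the transition state. The charges at the migrating carbon and its two partners come out as a charge of 0.14 e on C9, a charge of -0.65 e on O4 and a charge of -0.42 e on N6.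

Next the energies, with the convention noted once: what follows is electronic energy at B3LYP-D3/TZVP in the gas phase wherever nothing else is named, with each barrier counted from the reactant as the data set optimised it on its own. The RGD1 data set reports no path followed from this saddle point at a DFT level; it assigned the saddle point to this reaction with a trained classifier; the energies, at B3LYP-D3/TZVP, are the set's own, and the bond orders and charges are ours, at B3LYP-D3(BJ)/def2-SVP on the set's geometries. The data set lists this step in the opposite direction: the side told here as the reactant is the one that it lists as the product, and the barrier told here is counted from the data set's own energies of the saddle point and of that side. For the climb the calculation gives a barrier in electronic energy at B3LYP-D3/TZVP in the gas phase (above the reactant as the data set optimised it on its own) that comes to 60.8 kcal/mol. Between the two sides it gives a reaction energy of -40.2 kcal/mol in electronic energy at B3LYP-D3/TZVP in the gas phase (between the molecules of the two sides, each as the data set optimised it on its own). The way back has a reverse barrier in electronic energy at B3LYP-D3/TZVP in the gas phase (above the product as the data set optimised it on its own) that comes to 101.0 kcal/mol.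

Item by item, for calibration. On the barrier: the blind forecast of 44.0 kcal/mol for the barrier in electronic energy at B3LYP-D3/TZVP in the gas phase (above the reactant as the data set optimised it on its own) lies 16.8 kcal/mol under the calculated value. On the ring bond: the blind forecast of 2.00 Å for N6-C5 at the transition state is 0.50 Å longer than the calculated value. On the new bond to nitrogen: the forecast of 2.05 Å for C9-N6 is 0.29 Å shorter than the calculated value. On the position of the saddle point: the blind forecast that the transition state would be central holds: the saddle point is central.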